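Bonds to make and break in `[nH]1c(-c2ccc(cc2)OC)nc2[n:9]cc(-c3ccc(F)cc3)cc12.C[CH2:4][Br:8]>>n1c(-c2ccc(OC)cc2)[nH]c2c1[n+:9](cc(c2)-c1ccc(cc1)F)[CH2:4]C.[Br-:8]`: N9-C4 forms and C4-Br8 breaks. N9 is a ring nitrogen of the substrate, bonded to two ring carbons and carrying no hydrogen. C4 is the methylene carbon of the bromoethane, bonded to Br8 and to the methyl carbon. In the product N9 bears a formal positive charge and has C4 as its third neighbour, and Br8 stands alone as bromide.

As drawn, the step is a substitution of halide by a pyridine-type nitrogen.

How high is the barrier of this step? In which kind of energy is it quoted, and from where is it counted? One saddle point, several correct numbers: keep them apart.

Convention for these notes: barriers count from the separated molecules, in gas-phase electronic energy, unless said otherwise. The neural network potential OrbMol v2 produced geometries and energies.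

The saddle point of this step has a barrier of 25.7 kcal/mol, in electronic energy, above the separated molecules. The path started from one starting conformer.

Next question: what happens to that number when the kind of energy changes? Note to self on the low modes after Grimme: each vibration's entropy lies between that of a harmonic oscillator and that of a free rotor, the softer the vibration the closer to the rotor, while zero-point energy and enthalpy stay harmonic. In free energy (low modes after Grimme, at 298 K and 1 atm), the barrier counted from the isolated molecules is 13.3 kcal/mol higher than in electronic energy. The saddle point then carries a barrier of 39.0 kcal/mol, in free energy, above the separate molecules.

And where does the count begin? Two partners offer two candidates for the zero, and the numbers so far use one of them. For the other candidate, the saddle point has a barrier of 31.0 kcal/mol, in electronic energy, above the partners' complex. The electronic barrier is 5.3 kcal/mol higher from the complex of the two partners than from the separated molecules. The same saddle point also carries a barrier of 32.7 kcal/mol, in free energy, above the two partners' complex. The potential approximates ωB97M-V with def2-TZVPD.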